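I start where the forecaster started. The forecaster saw the structures, the bonds that change, the level and the medium. It saw no number from the calculation. So I begin with the drawing alone.

I write the step down: `C[B:2](C)[CH2:8][C:6](C(F)(F)F)=[O:7]>>C[B:2](C)[O:7][C:6](C(F)(F)F)=[CH2:8]`.

The step drawn here, read from left to right, is a 1,3-shift of boron from carbon to oxygen in an alpha-boryl ketone.

I read the left side. B2 carries two methyl groups and is bonded to C8. C8 is a methylene carbon joined to C6. C6 bears the trifluoromethyl group and has a double bond to O7. Now the right side. B2 still carries its two methyl groups, but it is bonded to O7. B2-C8 breaks and B2-O7 forms. C6-O7 drops to a single bond and C8-C6 rises to a double bond. Those are the changes I have to follow.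

The forecaster expected an easy shift. It reasoned that electron-deficient boron would accept the oxygen lone pair readily. It also reasoned that the carbonyl oxygen would be a good donor. The forecaster thought the new bond would begin to form before the old one had weakened much. It reasoned that the trifluoromethyl group would make O7 a poorer donor and would raise the barrier a little. It also reasoned that the same group would stabilize the negative charge building at C8, and that the net effect would be modest.

The forecaster judged that the product would be strongly favoured, because a boron-oxygen bond should be much stronger than a boron-carbon bond. It assumed that the geometry of the shift would force both partial bonds to a similar extension. It expected an early transition state. The forecaster pictured the boron-oxygen bond as already substantially formed and the boron-carbon bond as only moderately stretched. The forecaster concluded with one value for the barrier and one length each for B2-C8 and B2-O7.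

Now I open the calculation. I commit to an order: energies, then lengths, then bond orders. Before any energy I fix the terms. Unless something else is named, an energy here is an enthalpy at ωB97M-V/def2-TZVP on geometries from B3LYP-D3(BJ)/def2-SVP in the gas phase, and a barrier is counted from the minimum at the reactant end of the path.

I take the two ends of the path. The calculation gives a reaction energy of -18.5 kcal/mol in enthalpy between the minima at the two ends of the path at ωB97M-V/def2-TZVP//B3LYP-D3(BJ)/def2-SVP in the gas phase.

What lies between them? The path has a single stage.

How high is the climb? The step has a barrier of 14.2 kcal/mol in enthalpy above the minimum at the reactant end of the path at ωB97M-V/def2-TZVP//B3LYP-D3(BJ)/def2-SVP in the gas phase.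

The blind forecast of 14.0 kcal/mol for the barrier in enthalpy above the minimum at the reactant end of the path at ωB97M-V/def2-TZVP//B3LYP-D3(BJ)/def2-SVP in the gas phase lies 0.2 kcal/mol under the calculated value and counts as a hit.

Next comes the geometry, and I begin with the bond that breaks. The starting structure has B2-C8 at 1.61 Å at the reactant end of the path. The optimised saddle structure has B2-C8 at 1.85 Å at the transition state.

The forecast of 2.05 Å for B2-C8 is 0.20 Å longer than the calculated value.

Then the new bond. The finished enolate side has B2-O7 at 1.38 Å at the product end of the path. The saddle structure has B2-O7 at 1.63 Å at the transition state.

The forecast of 1.80 Å for B2-O7 is 0.17 Å longer than the calculated value.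

Lengths alone leave one question open. How far has each bond come? I need a measure for that. The bond orders are of Wiberg's kind, in the IAO basis and the charges are IAO charges, at B3LYP-D3(BJ)/def2-SVP.

I look at the two drawn changes. The calculation has a bond order of 0.65 for B2-O7 at the transition state and a bond order of 0.58 for B2-C8. The two remaining bonds of the shifting unit carry a bond order of 1.29 for C8-C6 and a bond order of 1.44 for C6-O7.

Now I turn these into progress. B2-O7 has made 55% of its change in bond order, and B2-C8 has made 38% of its change in bond order. On average the two forming and breaking bonds stand at 46% of their change in bond order. At the transition state, B2-C8 is less advanced than B2-O7. The computed measure of balance is a synchronicity of 0.82 at the transition state.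

The blind forecast that the transition state would be early does not hold: this is a central transition state.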